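`COC(=O)[C:3]1=[C:9](c2ccccc2F)[N:5](C)[C:2](=[O:4])[C:10]1=[O:1]>>COC(=O)[C:3](/[C:9](c1ccccc1F)=[N:5]/C)=[C:10]=[O:1].[C-:2]#[O+:4]`

`CCC[C:9]1=[C:3](C(=O)OC)[C:10](=[O:1])[C:2](=[O:4])[N:5]1C>>CCC/[C:9]([C:3](C(=O)OC)=[C:10]=[O:1])=[N:5]\C.[C-:2]#[O+:4]`

One class holds both reactions shown: taken from left to right as drawn, either one is a loss of carbon monoxide from a pyrrole-2,3-dione to an imidoylketene.

The 2-fluorophenyl member and the propyl member have the same frame on each side, with the same labelled atoms. On the left-hand side stands one molecule: a five-membered ring of one nitrogen and four carbons, with two ring carbonyl groups next to each other. On the right-hand side stand two molecules: an open-chain ketene and carbon monoxide.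

N5-C2 breaks and C2-C10 breaks. C2 with O4 on it is the carbon monoxide of the right-hand side, and C2-O4 is drawn double on the left-hand side and triple on the right-hand side. The remaining ring atoms make up the open chain, which runs N5, C9, C3, C10 and ends in O1. N5-C9 rises to a double bond. C10-C3 rises to a double bond, and C3, C10 and O1 are the ketene unit. C3-C9 drops to a single bond. Every bond of the right-hand side joins two atoms that are already bonded on the left-hand side.

The one group that is changed is the group on C9: 2-fluorophenyl in one member, propyl in the other. On each side it sits directly on C9, an atom whose bonds change. Neither of the two bonds that break touches C9.

Right-hand side less left-hand side, taken between the separate, relaxed molecules of the two sides: that is either member's reaction energy; what is compared throughout is the electronic reaction energy at B3LYP-D3(BJ)/def2-SVP; two reaction energies within 1.0 kcal/mol of each other are too close to call; otherwise the more negative one is named as the lower; the same structures, those optimised in the gas phase, are used in both media.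

For the reaction energy in the gas phase the calculation returns 39.1 kcal/mol for the 2-fluorophenyl member and 42.0 kcal/mol for the propyl member, so that the 2-fluorophenyl member lies 2.9 kcal/mol lower.

In a conductor-like polarizable continuum model of toluene the 2-fluorophenyl member shows a reaction energy of 42.2 kcal/mol, the propyl member one of 45.3 kcal/mol; the 2-fluorophenyl member's reaction energy is the lower of the two, by 3.1 kcal/mol.

The difference, the propyl member's reaction energy less the 2-fluorophenyl member's, is itself a reaction energy: that of a formal exchange, the propyl member's reaction run forwards and the 2-fluorophenyl member's run backwards.

Between the gas phase and the conductor-like model of toluene the shifts in reaction energy are +3.1 kcal/mol for the 2-fluorophenyl member, +3.3 kcal/mol for the propyl member; with its sign, the difference is +2.9 kcal/mol before and +3.1 kcal/mol after the change, 0.2 kcal/mol apart.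

The count for this class covers 202 pairs built from 139 reactions: the median sizes are 2.3 kcal/mol for the shift of a reaction energy and 0.4 kcal/mol for the change of a difference; in eight pairs out of ten the change stays at 0.8 kcal/mol or less; of 150 pairs with a lower member in the gas phase, that member is still the lower in the conductor-like model of toluene in 139, the other one in none, and the call is too close in 11; that count includes this pair.

If a further pair from the class is to be judged, estimate the difference in the conductor-like model of toluene by the one in the gas phase; eight times out of ten the two lie within 0.8 kcal/mol; of the 150 ranked pairs the ranking survives in 139; single reaction energies are shifted at least twice as much, 2.3 kcal/mol against 0.4 kcal/mol in the median; the accuracy of the continuum model is not what these counts test.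

This pair: a change of 0.2 kcal/mol in the difference, within the 0.8 kcal/mol that covers eight pairs in ten; in the gas phase as in the conductor-like model of toluene, the lower reaction energy belongs to the 2-fluorophenyl member.

How often such an estimate holds was counted on some computed cases of the class; for further cases it may hold less often.

B3LYP-D3(BJ)/def2-SVP puts the gas-phase reaction energies too high: on the same geometries ωB97M-V/def2-TZVP gives +28.4 kcal/mol for the 2-fluorophenyl member and +31.1 kcal/mol for the propyl member.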